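`C[Si](C)(C)O[C@@H]1C[C@H:1]2[CH:3]=[CH:6][C@@H:8]1[C:5](=O)[O:9]2`

C8-C5 and C1-O9 are the bonds to watch in `C[Si](C)(C)O[C@@H]1C[C@H:1]2[CH:3]=[CH:6][C@@H:8]1[C:5](=O)[O:9]2>>O=[C:5]=[O:9].C[Si](C)(C)O[C@@H]1C[CH:1]=[CH:3][CH:6]=[CH:8]1`. The step drawn here, read from left to right, is a retro-Diels-Alder loss of carbon dioxide from the bicyclic adduct of a 2-pyrone and an alkene. The left side is one molecule, `C[Si](C)(C)O[C@@H]1C[C@H:1]2[CH:3]=[CH:6][C@@H:8]1[C:5](=O)[O:9]2`: a six-membered carbon ring carrying a trimethylsilyloxy group, spanned across by a lactone bridge of two atoms. C1 and C8 are the bridgeheads, each with one hydrogen. O9 is the ring oxygen of the bridge, bonded to C1; C5 is its carbonyl carbon, bonded to C8. C1 also bears C3 and a methylene carbon. C8 also bears C6 and the carbon that holds the trimethylsilyloxy group. C3 and C6 share the ring's double bond and carry one hydrogen each. The right side has two molecules. C8-C5 breaks and C1-O9 breaks, and the bridge comes off as `O=[C:5]=[O:9]`, where O9-C5 rises to a double bond and C5 keeps its carbonyl oxygen as the second partner. The other product, `C[Si](C)(C)O[C@H]1[CH:8]=[CH:6][CH:3]=[CH:1]C1`, is a cyclohexadiene with a trimethylsilyloxy group. In it C3-C1 rises to a double bond, C8-C6 rises to a double bond, and C6-C3 drops to a single bond. No pair of atoms that was apart on the left is joined on the right. A reaction energy is the difference between the separate, relaxed molecules of the two sides; both levels are run on one set of geometries, from B3LYP-D3(BJ)/def2-SVP; the comparison is of electronic energies in the gas phase. This step's reaction energy reads -0.8 kcal/mol at B3LYP-D3(BJ)/def2-SVP and -8.4 kcal/mol at B3LYP-D3(BJ)/def2-TZVP: a shift of -7.6 kcal/mol. Within the class, over 384 counted steps, the median shift is -6.7 kcal/mol and eight of ten fall between -7.5 kcal/mol and -6.2 kcal/mol; this step is among those counted and lies under that span. For a further step of this class, the class's rule gives that step's reaction energy at B3LYP-D3(BJ)/def2-TZVP as the one at B3LYP-D3(BJ)/def2-SVP less 6.7 kcal/mol; 0.8 kcal/mol is the margin, as far as that span reaches from the median; it is the shift's spread that the margin measures: how near either level comes to the true value is another matter. On this step: -0.8 kcal/mol less 6.7 kcal/mol gives -7.5 kcal/mol, against -8.4 kcal/mol at B3LYP-D3(BJ)/def2-TZVP; the difference, 0.9 kcal/mol, is outside the margin.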